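The chloro member is drawn as `Cl[C:8]([CH:1]=[CH2:5])=[CH2:4].Brc1ccc(C[CH:9]=[O:7])cc1>>Cl[C:8]1=[CH:1][CH2:5][C@@H:9](Cc2ccc(Br)cc2)[O:7][CH2:4]1`. Its diene, `[CH2:5]=[CH:1][C:8](=[CH2:4])Cl`, ends in two methylene carbons, C4 and C5. C4 is joined directly to C8, and C8 bears the chlorine. C5 is joined to C1, which carries one hydrogen. The aldehyde partner is `[O:7]=[CH:9]Cc1ccc(Br)cc1`, and it is the same molecule in all five members. Its C9 carries one hydrogen, a double bond to O7 and a methylene arm, and that arm leads to a benzene ring with a bromine on the opposite side of the ring.

Two bonds form in every member: C5-C9 forms and C4-O7 forms. The reacting atoms C5, C1, C8, C4, O7 and C9 make up a ring of six atoms at the transition state. The product of the chloro member is drawn as `Cl[C:8]1=[CH:1][CH2:5][C@@H:9](Cc2ccc(Br)cc2)[O:7][CH2:4]1`. Across the step, C1-C8 rises to a double bond. C5-C1 drops to a single bond, C8-C4 drops to a single bond and C9-O7 drops to a single bond.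

The members differ at one place, the group on C8. That carbon takes part in neither new bond. It stands directly beside C4, and C1 lies between it and C5. Three members put a halogen there: the chloro, the bromo and the fluoro member. The diene of the bromo member is `[CH2:5]=[CH:1][C:8](=[CH2:4])Br`, and that of the fluoro member is `[CH2:5]=[CH:1][C:8](=[CH2:4])F`. The other two join a carbon to C8. In the methyl member, `C=CC(=C)C`, that carbon bears three hydrogens. In the formyl member, `C=CC(=C)C=O`, it bears one hydrogen and a double bond to oxygen.

From these structures alone, the forecaster pictured positive character building over C1 and C4, with C8 at the centre of that fragment. It reasoned that a group on C8 would have no direct handle on that charge. The forecaster expected that such a group would act chiefly through inductive push or pull and through the electron density it would put into the diene. A methyl group should push electrons into the diene with no penalty, and the forecaster expected that it would have the lowest barrier. The halogens should all pull electron density out of the diene and should raise the barrier relative to methyl. The forecaster expected that chlorine and bromine would sit close together and that chlorine would come slightly ahead. Fluorine was thought to pull hardest, and it should stand above both of the heavier halogens. The formyl group should deactivate the diene toward a carbonyl partner that is already electron-poor, and the forecaster expected that it would have the highest barrier of the five.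

The barriers come next. What follows is electronic energy at ωB97M-V/def2-TZVP on geometries from B3LYP-D3(BJ)/def2-SVP in the gas phase, with each barrier counted from the separated molecules, wherever nothing else is named. The blind forecast that the barriers would rise in the order the methyl member, the chloro member, the bromo member, the fluoro member and the formyl member does not hold: in rising order of the barrier in electronic energy above the separated molecules at ωB97M-V/def2-TZVP//B3LYP-D3(BJ)/def2-SVP in the gas phase: the formyl member, 18.9 kcal/mol; the methyl member, 24.0 kcal/mol, and the bromo member, 24.6 kcal/mol, and the chloro member, 24.7 kcal/mol, about the same; the fluoro member, 27.3 kcal/mol. The five members cover a range of 8.4 kcal/mol between the lowest and the highest value of the barrier in electronic energy above the separated molecules at ωB97M-V/def2-TZVP//B3LYP-D3(BJ)/def2-SVP in the gas phase in the series.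

Next comes the energy of the whole step. In rising order of the reaction energy in electronic energy between the separate, relaxed molecules of the two sides at ωB97M-V/def2-TZVP//B3LYP-D3(BJ)/def2-SVP in the gas phase: the formyl member, -32.9 kcal/mol; the bromo member, -29.8 kcal/mol, and the chloro member, -29.8 kcal/mol, and the methyl member, -29.7 kcal/mol, about the same; the fluoro member, -27.4 kcal/mol. Does the reaction energy go along with the barrier here?

Among the five members, in every pair that differs in both, the lower barrier in electronic energy above the separated molecules at ωB97M-V/def2-TZVP//B3LYP-D3(BJ)/def2-SVP in the gas phase goes with the lower reaction energy between the separate, relaxed molecules of the two sides.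

Attention now moves to the two forming distances at the saddle point. The optimised structures have 2.03 Å for C5-C9 and 2.04 Å for C4-O7 at the transition state of the chloro member, beside 2.04 Å for C5-C9 and 2.04 Å for C4-O7 at the transition state of the bromo member. With the two carbon-bearing groups and fluorine, the calculation places 2.01 Å for C5-C9 and 2.09 Å for C4-O7 at the transition state of the methyl member, then 2.01 Å for C5-C9 and 2.06 Å for C4-O7 at the transition state of the fluoro member, and 2.07 Å for C5-C9 and 1.98 Å for C4-O7 at the transition state of the formyl member.

By bond order is meant the Wiberg bond order in the IAO basis, at B3LYP-D3(BJ)/def2-SVP. The transition state is central in all five members. C5-C9 has covered 49% of the way to its product bond order at the transition state of the chloro member, and C4-O7 has covered 36% of the way to its product bond order. With bromine on C8, C5-C9 has covered 48% of the way to its product bond order at the transition state of the bromo member, and C4-O7 has covered 37% of the way to its product bond order. With fluorine in that place, C5-C9 has covered 50% of the way to its product bond order at the transition state of the fluoro member, and C4-O7 has covered 36% of the way to its product bond order. C5-C9 has covered 50% of the way to its product bond order at the transition state of the methyl member, while C4-O7 has covered 34% of the way to its product bond order. C5-C9 is further along than C4-O7 at the transition state of the methyl member. With the formyl group on C8, C5-C9 has covered 45% of the way to its product bond order at the transition state of the formyl member, and C4-O7 has covered 39% of the way to its product bond order.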